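In `C=C/[CH:5]=[N+:4](/C)[CH2-:1].CCO[C:6]#[CH:9]>>C=C[C@@H:5]1[N:4](C)[CH2:1][CH:9]=[C:6]1OCC` the forecaster pictured a ring closing across the triple bond. As drawn, from left to right, this step is a 1,3-dipolar cycloaddition of an azomethine ylide to an alkyne. Partner A is `C=C/[CH:5]=[N+:4](\[CH2-:1])C`, which bears C1, N4 and C5, and partner B is `[CH:9]#[C:6]OCC`, which bears C6 and C9. As drawn, C1 is a bare methylene end with a formal negative charge, N4 bears a methyl group and a formal positive charge, and C5 carries the vinyl group. On the other molecule C6 carries the ethoxy group and C9 is the terminal alkyne carbon. C1-C9 and C5-C6 are the new bonds, and they close a five-membered ring that holds N4. C6-C9 is drawn triple on the left and double on the right, and C5-N4 is drawn double on the left and single on the right.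

The forecaster pictured partner A as a strongly nucleophilic dipole and thought the ethoxy group made partner B electron rich. It reasoned that the frontier orbitals would therefore match poorly. The forecaster argued that the intrinsic reactivity of the ylide should still keep the step accessible. The forecaster inferred a definite barrier from that balance. Next the forecaster reasoned that the ethoxy group would push electron density onto C9 and leave C6 the more electrophilic end. It thought C1 would be the more accessible and more anion-like end of the dipole. The vinyl group on C5 and the ethoxy group on C6 should hold the other contact back. The forecaster concluded that C1-C9 would be the shorter contact and C5-C6 the longer one. It reasoned that forming two strong bonds at the cost of two weak pi interactions would make the step strongly exothermic and the transition state early.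

What does the optimised saddle point look like? The structure has C5-C6 at 2.43 Å at the transition state, and the forecast of 2.55 Å for C5-C6 came out 0.12 Å too long, which counts as a hit. For the other forming bond the calculation has C1-C9 at 2.50 Å, and the forecast of 2.20 Å for C1-C9 came out 0.30 Å too short. C5-C6 at the transition state, 2.43 Å, is shorter than C1-C9, 2.50 Å. The forecast that C1-C9 would be the shorter contact does not hold. In the closed ring the path ends with C5-C6 at 1.52 Å at the product end of the path and C1-C9 at 1.51 Å.

Bond orders are Wiberg bond orders in the IAO basis and charges are IAO charges, at B3LYP-D3(BJ)/def2-SVP. How far have the forming bonds come at the saddle point? The bond order of C5-C6 at the transition state, 0.18, and that of C1-C9, 0.22, are about the same. C5-C6 has covered 18% of the way to its product bond order at the transition state, and C1-C9 has covered 21% of the way to its product bond order. Among the bonds already in place, the calculation shows a bond order of 1.27 for C5-N4, a bond order of 2.51 for C6-C9 and a bond order of 1.36 for N4-C1. At the transition state, C1-C9 and C5-C6 are about equally far along, with a synchronicity of 0.94 at the transition state. Along the path the bonds change in one stage. On average the two forming bonds stand at 19% of their change in bond order at the transition state. The blind forecast that the transition state would be early holds: the transition state is early.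

The energetics come next, and the level is ωB97M-V/def2-TZVP//B3LYP-D3(BJ)/def2-SVP in the gas phase, the energies are given in electronic energy and a barrier is counted from the separated molecules, unless something else is named. Partner A carries the HOMO of partner A at -4.2 eV at B3LYP-D3(BJ)/def2-SVP and the LUMO of partner A at -0.9 eV at B3LYP-D3(BJ)/def2-SVP. Partner B carries the HOMO of partner B at -6.5 eV at B3LYP-D3(BJ)/def2-SVP and the LUMO of partner B at 1.3 eV at B3LYP-D3(BJ)/def2-SVP. The gap from the HOMO of partner A to the LUMO of partner B at B3LYP-D3(BJ)/def2-SVP, 5.6 eV, and the gap from the HOMO of partner B to the LUMO of partner A at B3LYP-D3(BJ)/def2-SVP, 5.6 eV, are about the same. At the saddle point each partner is deformed, and the electronic distortion energy of partner A at B3LYP-D3(BJ)/def2-SVP in the gas phase, 5.6 kcal/mol, is smaller than that of partner B, 7.8 kcal/mol. Beside these costs stands an electronic interaction energy of -14.0 kcal/mol between the two distorted partners at the transition state at B3LYP-D3(BJ)/def2-SVP in the gas phase. For the step as a whole the calculation arrives at a -92.2 kcal/mol reaction energy between the separate, relaxed molecules of the two sides, in electronic energy at ωB97M-V/def2-TZVP//B3LYP-D3(BJ)/def2-SVP in the gas phase.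

That leaves the height of the pass. A first figure is a barrier that comes to 6.6 kcal/mol above the separated molecules, in electronic energy at B3LYP/6-31G(d)//B3LYP-D3(BJ)/def2-SVP in the gas phase. Next comes a barrier that comes to 5.8 kcal/mol above the complex of the two partners, in electronic energy at ωB97M-V/def2-TZVP//B3LYP-D3(BJ)/def2-SVP in the gas phase. Last comes a barrier that comes to 0.9 kcal/mol above the separated molecules, in electronic energy at ωB97M-V/def2-TZVP//B3LYP-D3(BJ)/def2-SVP in the gas phase, and the blind forecast of 13.0 kcal/mol for the barrier in electronic energy above the separated molecules at ωB97M-V/def2-TZVP//B3LYP-D3(BJ)/def2-SVP in the gas phase came out 12.1 kcal/mol too high.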